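`N#C/[CH:2]=[CH:9]\[O:7][CH2:8][CH:1]=[CH2:6]`

Two bonds decide this rearrangement: C2-C6 forms and O7-C8 breaks. The reactant is `N#C/[CH:2]=[CH:9]\[O:7][CH2:8][CH:1]=[CH2:6]`, an open chain in which O7 links the methylene carbon C8 to the alkene carbon C9. C2 bears the cyano group and is joined to C9 by a double bond. At the other end of the chain, C8 is joined to C1, and C1 to the terminal methylene carbon C6 by a double bond. The product is `N#C[C@@H:2]([CH2:6][CH:1]=[CH2:8])[CH:9]=[O:7]`.

The remaining four bonds can be read off the two drawn structures. C9-O7 rises to a double bond, and an aldehyde group results. C8-C1 rises to a double bond. C2-C9 drops to a single bond. C1-C6 drops to a single bond. Each of the six labelled atoms takes part in two of these changes, and in the calculation the reacting atoms at the saddle point form a ring of six atoms with a chair shape. That saddle point, and the minima on both sides of it, were optimised at B3LYP-D3(BJ)/def2-SVP in the gas phase; every other level treated below is a single point on those structures.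

What remains open can be put as questions. How high is the barrier of this step? How far does the number differ when the energies are taken anew at another level? Which way does each shift go?

The convention comes before any energy: what follows is electronic energy at B3LYP-D3(BJ)/def2-SVP in the gas phase wherever nothing else is named, with each barrier counted from the reactant at its lowest located minimum.

The shifts are taken in this order: the other basis set within the geometry's own method, then the two other methods. For the basis set, in electronic energy in the gas phase, the change from B3LYP-D3(BJ)/def2-SVP to B3LYP-D3(BJ)/def2-TZVP//B3LYP-D3(BJ)/def2-SVP lowers the barrier, counted from the reactant at its lowest located minimum, by 1.4 kcal/mol. Next, in electronic energy in the gas phase, the change from B3LYP-D3(BJ)/def2-SVP to M06-2X/def2-TZVP//B3LYP-D3(BJ)/def2-SVP raises the barrier, counted from the reactant at its lowest located minimum, by 6.3 kcal/mol. Finally, in electronic energy in the gas phase, the change from B3LYP-D3(BJ)/def2-SVP to PBE0-D3(BJ)/def2-SVP//B3LYP-D3(BJ)/def2-SVP raises the barrier, counted from the reactant at its lowest located minimum, by 3.3 kcal/mol.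

These statements concern this one saddle point and these levels only. As for the barriers themselves, in the same order, with the saddle point and the minima on both sides kept as optimised at B3LYP-D3(BJ)/def2-SVP, the barrier in electronic energy above the reactant at its lowest located minimum in the gas phase comes to 27.5 kcal/mol at B3LYP-D3(BJ)/def2-SVP, 26.1 kcal/mol at B3LYP-D3(BJ)/def2-TZVP, 33.8 kcal/mol at M06-2X/def2-TZVP and 30.8 kcal/mol at PBE0-D3(BJ)/def2-SVP.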